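`C1CC[S:1]C1.O=[N+]([O-])c1ccc([CH2:5][Cl:6])cc1`

On the left of the drawn reaction, sulfur S1 stands in a saturated five-membered ring, flanked by two ring methylene groups and bearing no formal charge. Its partner has a methylene carbon, C5, with chlorine Cl6 on one side and a benzene ring on the other, and a nitro group sits on that ring para to C5. The whole step reads `C1CC[S:1]C1.O=[N+]([O-])c1ccc([CH2:5][Cl:6])cc1>>O=[N+]([O-])c1ccc([CH2:5][S+:1]2CCCC2)cc1.[Cl-:6]`. On the right, S1 is bonded to C5 and carries a formal positive charge, while Cl6 stands alone as chloride with a formal negative charge. Two neutral molecules thus become a pair of ions. The S1-C5 bond forms and the C5-Cl6 bond breaks.

As drawn, from left to right, this step is a bimolecular alkylation of a sulfide by an alkyl halide to a sulfonium salt.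

From these structures the forecaster reasoned that the ring sulfur would be a good nucleophile toward C5. The forecaster argued that the aryl ring should activate C5 for attack opposite Cl6. It reasoned that the nitro group should lower the barrier further. The forecaster expected a barrier below that of a plain alkyl chloride. For the overall energy, the forecaster judged that two ions formed from neutral molecules should come out close to thermoneutral. It expected the soft sulfur cation to be less stabilised than an ammonium ion, and it expected the step to end slightly uphill.

A height needs a convention before it can be named. Unless something else is named, an energy here is an electronic energy at ωB97M-V/def2-TZVP on geometries from B3LYP-D3(BJ)/ma-def2-SVP (with p functions on hydrogen) in a conductor-like polarizable continuum model of acetonitrile, and a barrier is counted from the separated molecules; the geometries were optimised in that medium too. How high, then, is the saddle point? The calculation arrives at a barrier in electronic energy above the separated molecules at ωB97M-V/def2-TZVP//B3LYP-D3(BJ)/ma-def2-SVP (with p functions on hydrogen) in a conductor-like polarizable continuum model of acetonitrile that comes to 16.3 kcal/mol. The blind forecast of 20.0 kcal/mol for the barrier in electronic energy above the separated molecules at ωB97M-V/def2-TZVP//B3LYP-D3(BJ)/ma-def2-SVP (with p functions on hydrogen) in a conductor-like polarizable continuum model of acetonitrile came out 3.7 kcal/mol too high.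

The next question is what that height becomes as further terms join the electronic energy. Zero-point energy is the first such term. Going from electronic energy to electronic energy with zero-point energy at B3LYP-D3(BJ)/ma-def2-SVP (with p functions on hydrogen) in a conductor-like polarizable continuum model of acetonitrile moves the barrier, counted from the separated molecules, by 0.0 kcal/mol, which counts as about the same. The enthalpy of activation is the heat content of the saddle point minus that of the reactants, with vibrational and thermal terms included alongside the electronic energy. Here it stands at a barrier in enthalpy above the separated molecules at ωB97M-V/def2-TZVP//B3LYP-D3(BJ)/ma-def2-SVP (with p functions on hydrogen) in a conductor-like polarizable continuum model of acetonitrile that comes to 16.6 kcal/mol. Free energy is the next kind, and the saddle point there sits at a barrier in free energy (harmonic, 1 atm) above the separated molecules at ωB97M-V/def2-TZVP//B3LYP-D3(BJ)/ma-def2-SVP (with p functions on hydrogen) in a conductor-like polarizable continuum model of acetonitrile that comes to 28.3 kcal/mol. Going from electronic energy to free energy (harmonic, 1 atm) at B3LYP-D3(BJ)/ma-def2-SVP (with p functions on hydrogen) in a conductor-like polarizable continuum model of acetonitrile raises the barrier, counted from the separated molecules, by 12.0 kcal/mol. The low modes, handled after Grimme, yield a barrier in free energy (low modes after Grimme, 1 atm) above the separated molecules at ωB97M-V/def2-TZVP//B3LYP-D3(BJ)/ma-def2-SVP (with p functions on hydrogen) in a conductor-like polarizable continuum model of acetonitrile that comes to 29.1 kcal/mol. The standard state is the last setting, and the harmonic treatment there stands at a barrier in free energy (harmonic, 1 M) above the separated molecules at ωB97M-V/def2-TZVP//B3LYP-D3(BJ)/ma-def2-SVP (with p functions on hydrogen) in a conductor-like polarizable continuum model of acetonitrile that comes to 26.4 kcal/mol. With the low modes after Grimme, the same standard state leaves a barrier in free energy (low modes after Grimme, 1 M) above the separated molecules at ωB97M-V/def2-TZVP//B3LYP-D3(BJ)/ma-def2-SVP (with p functions on hydrogen) in a conductor-like polarizable continuum model of acetonitrile that comes to 27.2 kcal/mol.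

All of these heights count from the separated molecules. The two partners also form a complex at the reactant end of the path, and that minimum is a starting point of its own. From it the climb comes to a barrier in electronic energy above the complex of the two partners at ωB97M-V/def2-TZVP//B3LYP-D3(BJ)/ma-def2-SVP (with p functions on hydrogen) in a conductor-like polarizable continuum model of acetonitrile that comes to 21.0 kcal/mol. The corresponding count in free energy is a barrier in free energy (low modes after Grimme, 1 M) above the complex of the two partners at ωB97M-V/def2-TZVP//B3LYP-D3(BJ)/ma-def2-SVP (with p functions on hydrogen) in a conductor-like polarizable continuum model of acetonitrile that comes to 21.3 kcal/mol. The distance between the two zeros is itself a number. Counted from the complex of the two partners the barrier in electronic energy at B3LYP-D3(BJ)/ma-def2-SVP (with p functions on hydrogen) in a conductor-like polarizable continuum model of acetonitrile is 7.0 kcal/mol higher than counted from the separated molecules. One caution: in a basis of this size each partner borrows the other's basis functions once the two are close, which lowers the complex and the transition state by a few kcal/mol against the separated molecules (basis-set superposition).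

That leaves the far end of the step. The path shows a reaction energy of -7.6 kcal/mol in electronic energy between the minima at the two ends of the path at B3LYP-D3(BJ)/ma-def2-SVP (with p functions on hydrogen) in a conductor-like polarizable continuum model of acetonitrile. The single-point energies give a reaction energy of -4.0 kcal/mol in electronic energy between the minima at the two ends of the path at ωB97M-V/def2-TZVP//B3LYP-D3(BJ)/ma-def2-SVP (with p functions on hydrogen) in a conductor-like polarizable continuum model of acetonitrile. The separated species carry a reaction energy of -0.9 kcal/mol in electronic energy between the separate, relaxed molecules of the two sides at ωB97M-V/def2-TZVP//B3LYP-D3(BJ)/ma-def2-SVP (with p functions on hydrogen) in a conductor-like polarizable continuum model of acetonitrile. The blind forecast of 3.0 kcal/mol for the reaction energy in electronic energy between the separate, relaxed molecules of the two sides at ωB97M-V/def2-TZVP//B3LYP-D3(BJ)/ma-def2-SVP (with p functions on hydrogen) in a conductor-like polarizable continuum model of acetonitrile came out 3.9 kcal/mol too high.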